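Note to self: rebuild this step from the drawing alone. The groups at the reacting atoms can be read straight off `C[N-:8][N+:5]#[C:4]c1ccc(F)cc1.N#C[C:9](C#N)=[CH2:1]>>C[N:8]1[N:5]=[C:4](c2ccc(F)cc2)[CH2:1][C:9]1(C#N)C#N`. On the left-hand molecule C4 carries a phenyl ring with fluorine para to the attachment point, and N8 carries a methyl group. N5 stands between them with nothing else on it, triple-bonded to C4, and the formal charges are plus on N5 and minus on N8. The partner is a small alkene: C9 carries two cyano groups, C1 is a bare methylene end with two hydrogens, and a double bond joins C1 to C9. As drawn, from left to right, this step is a 1,3-dipolar cycloaddition of a nitrile imine to an alkene.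

Now the bonds. The atoms N8, N5 and C4 of the left-hand molecule span the two alkene carbons, and the labels give the pairing: C4, with its aryl group, meets the methylene end C1, and N8, with its methyl group, meets C9, the carbon with both cyano groups. Two bonds form, C4-C1 and N8-C9. C4-N5 drops to a double bond. C1-C9 drops to a single bond. Nothing breaks: every link between atoms in the two molecules is still there on the right.

What is new on the right is a ring through N8, N5, C4, C1 and C9, with no formal charge left on it. C4 now bears the aryl group, N5 and C1. C1 is a methylene between C4 and C9. N8 bears its methyl group, N5 and C9. C9 is a saturated carbon with both cyano groups, C1 and N8.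

Gas phase, electronic energies, barriers from the complex of the two partners; the geometries come from B3LYP-D3(BJ)/def2-SVP. Counted from the separated molecules this step's barrier at B3LYP-D3(BJ)/def2-SVP is negative, -10.4 kcal/mol: the two first bind to a complex 10.7 kcal/mol below them, and the saddle point still lies below where they started; so the barriers here count from that complex. One caution: in a basis of this size each partner borrows the other's basis functions once the two are close, which lowers the complex and the transition state by a few kcal/mol against the separated molecules (basis-set superposition). At B3LYP-D3(BJ)/def2-SVP this step's barrier is 0.3 kcal/mol, at B3LYP-D3(BJ)/def2-TZVP 0.6 kcal/mol: a move by +0.3 kcal/mol. The class's own record, 285 steps computed alike: a median move of +0.7 kcal/mol, eight of ten from +0.1 kcal/mol to +1.5 kcal/mol: this step lies inside that span. In eight of ten or more of these steps the class's median, added to the barrier at B3LYP-D3(BJ)/def2-SVP, gave the barrier at B3LYP-D3(BJ)/def2-TZVP to within 0.8 kcal/mol: on a next step of the class computed alike allow for that much. This step's own sum, 1.0 kcal/mol, misses its barrier at B3LYP-D3(BJ)/def2-TZVP by 0.4 kcal/mol: within the allowance; without the median added the miss is 0.3 kcal/mol; this step is itself among the 285 steps counted.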